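`C[C:8]#[C:5]C.c1cc(O[BH:3]Oc2ccoc2)co1`

Question: what is the barrier of this step, and how does its value depend on the kind of energy and the level of theory?

C8 and C5 are joined by a triple bond, and each carries one methyl group. B3 carries H3 and two oxygen atoms, and each oxygen is bound to a furan ring. The reaction as drawn is `C[C:8]#[C:5]C.c1cc(O[BH:3]Oc2ccoc2)co1>>C/[C:8](=[CH:5]\C)[B:3](Oc1ccoc1)Oc1ccoc1`. The step drawn here, read from left to right, is a hydroboration of an alkyne by a free monomeric borane, boron and hydrogen adding to one side over four centres. The new bonds are C8-B3 and C5-H3, and B3-H3 breaks.

The forecaster reasoned that the two oxygen atoms would damp the Lewis acidity of boron by donating lone-pair density into its empty p orbital. It reasoned that the furan rings would compete for those lone pairs and leave boron a bit more acidic. The methyl groups should raise the electron density of the triple bond and help boron approach. The forecaster expected a weak first contact and considerable stretching of the boron-hydrogen bond at the transition state. The forecaster judged the barrier from these effects. The forecaster reasoned that exchanging a pi bond and a boron-hydrogen bond for a carbon-hydrogen bond and a carbon-boron bond should be strongly exothermic. It expected conjugation between the double bond and boron to help the product.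

Energies are given in electronic energy at ωB97M-V/def2-TZVP//B3LYP-D3(BJ)/def2-SVP in the gas phase, unless something else is named, and a barrier is counted from the separated molecules. The calculation gives a barrier of 20.9 kcal/mol in electronic energy above the separated molecules at ωB97M-V/def2-TZVP//B3LYP-D3(BJ)/def2-SVP in the gas phase. The blind forecast of 30.0 kcal/mol for the barrier in electronic energy above the separated molecules at ωB97M-V/def2-TZVP//B3LYP-D3(BJ)/def2-SVP in the gas phase lies 9.1 kcal/mol over the calculated value.

The first correction brings a barrier of 21.6 kcal/mol in electronic energy with zero-point energy above the separated molecules at ωB97M-V/def2-TZVP//B3LYP-D3(BJ)/def2-SVP in the gas phase. Going from electronic energy to electronic energy with zero-point energy at B3LYP-D3(BJ)/def2-SVP in the gas phase moves the barrier, counted from the separated molecules, by 0.7 kcal/mol, which counts as about the same. Next stands a barrier of 20.8 kcal/mol in enthalpy above the separated molecules at ωB97M-V/def2-TZVP//B3LYP-D3(BJ)/def2-SVP in the gas phase. Going from electronic energy to enthalpy at B3LYP-D3(BJ)/def2-SVP in the gas phase moves the barrier, counted from the separated molecules, by 0.1 kcal/mol, which counts as about the same. The step then shows a barrier of 34.7 kcal/mol in free energy (harmonic, 1 atm) above the separated molecules at ωB97M-V/def2-TZVP//B3LYP-D3(BJ)/def2-SVP in the gas phase. Going from electronic energy to free energy (harmonic, 1 atm) at B3LYP-D3(BJ)/def2-SVP in the gas phase raises the barrier, counted from the separated molecules, by 13.8 kcal/mol.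

The treatment of low modes after Grimme places the entropy of each vibration between that of a harmonic oscillator and that of a free rotor, closer to the rotor the softer the vibration, and it leaves zero-point energy and enthalpy harmonic. This treatment yields a barrier of 34.5 kcal/mol in free energy (low modes after Grimme, 1 atm) above the separated molecules at ωB97M-V/def2-TZVP//B3LYP-D3(BJ)/def2-SVP in the gas phase. Going from electronic energy to free energy (low modes after Grimme, 1 atm) at B3LYP-D3(BJ)/def2-SVP in the gas phase raises the barrier, counted from the separated molecules, by 13.6 kcal/mol.

The standard state is the remaining choice for the free energy. The harmonic treatment yields a barrier of 32.8 kcal/mol in free energy (harmonic, 1 M) above the separated molecules at ωB97M-V/def2-TZVP//B3LYP-D3(BJ)/def2-SVP in the gas phase. Going from electronic energy to free energy (harmonic, 1 M) at B3LYP-D3(BJ)/def2-SVP in the gas phase raises the barrier, counted from the separated molecules, by 11.9 kcal/mol. The treatment after Grimme yields a barrier of 32.6 kcal/mol in free energy (low modes after Grimme, 1 M) above the separated molecules at ωB97M-V/def2-TZVP//B3LYP-D3(BJ)/def2-SVP in the gas phase. Going from electronic energy to free energy (low modes after Grimme, 1 M) at B3LYP-D3(BJ)/def2-SVP in the gas phase raises the barrier, counted from the separated molecules, by 11.7 kcal/mol.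

The level of theory is the next thing to vary. Keeping the structures of the saddle point and of the minima on both sides as B3LYP-D3(BJ)/def2-SVP gave them, the barrier in electronic energy above the separated molecules in the gas phase is 19.3 kcal/mol at B3LYP-D3(BJ)/def2-SVP, 29.5 kcal/mol at B3LYP/6-31G(d), 24.3 kcal/mol at B3LYP-D3(BJ)/def2-TZVP, 21.1 kcal/mol at M06-2X/6-311+G(d,p) and 20.9 kcal/mol at ωB97M-V/def2-TZVP. Set against the level of the geometries, going from B3LYP-D3(BJ)/def2-SVP to B3LYP/6-31G(d)//B3LYP-D3(BJ)/def2-SVP, in electronic energy in the gas phase, raises the barrier, counted from the separated molecules, by 10.2 kcal/mol. In the same comparison, going from B3LYP-D3(BJ)/def2-SVP to B3LYP-D3(BJ)/def2-TZVP//B3LYP-D3(BJ)/def2-SVP, in electronic energy in the gas phase, raises the barrier, counted from the separated molecules, by 5.0 kcal/mol. The third comparison is that going from B3LYP-D3(BJ)/def2-SVP to M06-2X/6-311+G(d,p)//B3LYP-D3(BJ)/def2-SVP, in electronic energy in the gas phase, raises the barrier, counted from the separated molecules, by 1.8 kcal/mol.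

What remains is where the step leads. The step has a -42.5 kcal/mol reaction energy in electronic energy between the separate, relaxed molecules of the two sides at ωB97M-V/def2-TZVP//B3LYP-D3(BJ)/def2-SVP in the gas phase. The blind forecast of -36.0 kcal/mol for the reaction energy in electronic energy between the separate, relaxed molecules of the two sides at ωB97M-V/def2-TZVP//B3LYP-D3(BJ)/def2-SVP in the gas phase lies 6.5 kcal/mol over the calculated value. The path has a -35.6 kcal/mol reaction energy in electronic energy between the minima at the two ends of the path at ωB97M-V/def2-TZVP//B3LYP-D3(BJ)/def2-SVP in the gas phase. The same path has a -37.5 kcal/mol reaction energy in electronic energy between the minima at the two ends of the path at B3LYP-D3(BJ)/def2-SVP in the gas phase.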